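`FC(F)(F)[C@H:1]1[CH2:7][C@H:10]2[CH:8]=[CH:5][C@@H:3]1[CH:4]=[CH:11]2`

Start with what hangs on the reacting carbons: C1 carries a trifluoromethyl group and one hydrogen, C7 is a methylene carbon, and C3 and C10 each carry one hydrogen. The step as drawn is `FC(F)(F)[C@H:1]1[CH2:7][C@H:10]2[CH:8]=[CH:5][C@@H:3]1[CH:4]=[CH:11]2>>FC(F)(F)[CH:1]=[CH2:7].[cH:10]1[cH:8][cH:5][cH:3][cH:4][cH:11]1`. As drawn, from left to right, this step is a retro-Diels-Alder loss of an alkene from a bicyclooctadiene to an arene. The left side is one molecule, the bicyclic diene `FC(F)(F)[C@H:1]1[CH2:7][C@H:10]2[CH:8]=[CH:5][C@@H:3]1[CH:4]=[CH:11]2`. Its bridgeheads are C3 and C10, and three two-carbon bridges join them: C1-C7, and the two double bonds C8-C5 and C4-C11. The right side is two separate molecules, the alkene `[CH2:7]=[CH:1]C(F)(F)F` and benzene `[cH:10]1[cH:8][cH:5][cH:3][cH:4][cH:11]1`. Two bonds break, C10-C7 and C3-C1, and each bridgehead parts from one end of the saturated bridge. No bond on the product side joins two atoms that were unbonded in the reactant. C1-C7 rises to a double bond, which gives an alkene with the trifluoromethyl group on C1 and a methylene end at C7. The carbons C10, C8, C5, C3, C4 and C11 make up the benzene ring. C10-C8, C10-C11, C5-C3 and C3-C4 gain double-bond character, and C8-C5 and C4-C11 end as ring bonds of benzene. Reaction energies are differences between the separate, relaxed molecules of the two sides; the two levels differ in how the energy is computed, not in the structures: the geometries are those of B3LYP-D3(BJ)/def2-SVP; the comparison is of electronic energies in the gas phase. From M06-2X/def2-TZVP to ωB97M-V/def2-TZVP this step's reaction energy goes from -1.0 kcal/mol to 2.1 kcal/mol; that is a shift of +3.1 kcal/mol; the two levels give the reaction energy opposite signs. Among the 149 steps counted for this class, the same change of level shifts the reaction energy by +3.3 kcal/mol in the median, by +2.9 kcal/mol to +3.8 kcal/mol in eight of ten; this step is among those counted and lies inside that span. Given a further step of the class, the estimate of the reaction energy at ωB97M-V/def2-TZVP is the value at M06-2X/def2-TZVP plus 3.3 kcal/mol, usually to within 0.5 kcal/mol, as far as that span reaches from the median; that margin is on the change of level alone. Worked on this step, -1.0 kcal/mol plus 3.3 kcal/mol makes 2.3 kcal/mol; at ωB97M-V/def2-TZVP the calculation gives 2.1 kcal/mol, a gap of 0.2 kcal/mol, inside the margin.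

How often such an estimate holds was counted on some computed cases of the class; for further cases it may hold less often.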